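I start from the drawing: `[c:7]1(c(Cl)cc(Cl)[c:6](N2/C(C(N(C2=O)c2cc(Cl)cc(c2)Cl)=S)=N/[H])[cH:1]1)Cl.[CH3:2]>>Cl[C:7]1[C@@H:1]([C:6](N2/C(C(N(c3cc(Cl)cc(Cl)c3)C2=O)=S)=N/[H])=C(C=C1Cl)Cl)[CH3:2]`. The forecaster thought that the new bond would roughly pay for what the ring would lose. The change drawn is an addition of a small carbon radical to a carbon of a six-membered aromatic ring.

I read the drawing before I go on. C1 carries hydrogen and is bonded to C6 and C7. C6 bears the ring nitrogen. C7 bears chlorine. C1-C2 forms. C1-C7 and C6-C1 each drop to a single bond. I commit to that reading.

Now the height of the barrier. The forecaster judged the ring to be somewhat electron-poor. It reasoned that the three chlorines and the heterocycle would withdraw electrons from the ring. The forecaster assumed that the methyl radical would be weakly nucleophilic, and it expected this polarity to help slightly. The forecaster expected the spin of the adduct to lie on C6, C7 and the para carbon. It thought that the chlorines and the nitrogen on C6 would give further stabilisation. The forecaster concluded that the electronic barrier would be a little lower than for plain benzene. It reasoned that joining two separate species would cost a large entropy penalty in free energy. The forecaster concluded that the free energy barrier above the separate molecules would hold both terms.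

Now the shape. The forecaster pictured an early, reactant-like transition state. It reasoned that C1-C2 would remain long there.

I stop there and turn to the calculation. I commit to one convention: the scale is gas-phase free energy (Grimme's treatment of low modes, at 298 K and 1 atm), from the separate molecules. The source of both geometries and energies is a neural network potential, OrbMol v2.

The addition faces a 16.7 kcal/mol barrier. The blind guess of 16.5 kcal/mol for the barrier lay 0.2 kcal/mol too low. The path was followed from a single starting conformer.

What about the balance of the two sides? The step comes out with a reaction energy that comes to -7.8 kcal/mol between the separated, relaxed molecules of the two sides. At this level, the step lies further downhill than the rough balance that the forecaster expected.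

Now I go through the ring bonds, one picture at a time. The reactant shows C1-C7 measuring 1.38 Å in the path's first minimum and C6-C1 measuring 1.38 Å at the reactant end. The transition state shows a C1-C7 length of 1.41 Å in the transition state and C6-C1 measuring 1.41 Å in the transition structure. The product shows a C1-C7 distance of 1.50 Å at the product end of the path and C6-C1 measuring 1.50 Å at the path's product end. The new bond there shows C1-C2 of length 1.54 Å at the end of the path.

One length remains, and it is the one I care about most. The saddle point has a C1-C2 separation of 2.20 Å in the transition structure. The guess of 2.30 Å for C1-C2 was 0.10 Å too long. The potential was fitted to ωB97M-V with def2-TZVPD. To agree with DFT on similar steps, the energy of the separated reactants was raised by four tenths of a kcal/mol.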